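In `[F:9][C:3][F:4].CC(C)(Br)[C:8]#[CH:7]>>CC(C)(Br)[C:8]1=[CH:7][C@:3]1([F:9])[F:4]`, two bonds have to be made, C3-C7 and C3-C8, while C7-C8, a triple bond on the left, is a double bond on the right.

As drawn, from left to right, this step is an addition of a singlet carbene to an alkyne (a cyclopropene forms).

What are the two molecules? `[F:9][C:3][F:4]` is difluorocarbene: its carbon, C3, bears the two fluorines, F9 and F4, and nothing else. `[CH:7]#[C:8]C(C)(C)Br` is a terminal alkyne. C7 carries one hydrogen, and C8 carries a tertiary carbon that bears a bromine and two methyl groups.

What is new in the product? `CC(C)(Br)[C:8]1=[CH:7][C:3]1([F:9])[F:4]` holds a three-membered ring of C3, C7 and C8. In that ring C3 bears both fluorines, C7 its hydrogen and C8 the bromine-bearing carbon.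

Both barriers are electronic energies in the gas phase, counted from the separated molecules, on geometries from B3LYP-D3(BJ)/def2-SVP.

From B3LYP/def2-SVP to B3LYP-D3(BJ)/def2-SVP this step's barrier goes from 10.3 kcal/mol to 6.1 kcal/mol: by -4.2 kcal/mol.

That move has a median of -4.4 kcal/mol in its class (82 steps computed alike) and runs from -5.2 kcal/mol to -3.6 kcal/mol in eight of ten: this step lies inside that span.

The rule to carry over to a next step of this class computed alike: barrier at B3LYP/def2-SVP plus the class's median gives the barrier at B3LYP-D3(BJ)/def2-SVP, within 0.8 kcal/mol for eight of ten or more of the steps counted.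

On this step itself the barrier at B3LYP/def2-SVP lies 4.2 kcal/mol from the one at B3LYP-D3(BJ)/def2-SVP; the median added brings it to 5.9 kcal/mol, 0.2 kcal/mol away: within the allowance.

This step is not among the 82 steps counted.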